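Which end of the triple bond in `C#CC(C)(C)C` takes the sulfur of `CSO`? With labels on the reacting atoms, the alkyne is `CC(C)(C)[C:7]#[CH:2]` and its partner is `C[S:1][OH:3]`. C7 bears the tert-butyl group and C2 bears the terminal hydrogen. S1 carries a methyl group and is joined to O3, and O3 carries H3. Of the two alkyne carbons, the one with the tert-butyl group is the more substituted; the other has a hydrogen in its place.

Each direction of addition puts sulfur on one alkyne carbon and the hydrogen from oxygen on the other, and the carbon-carbon triple bond becomes a double bond. On one path, `CC(C)(C)[C:7]#[CH:2].C[S:1][OH:3]>>CC(C)(C)[C:7](=[CH2:2])[S@:1](C)=[O:3]`, C7-S1 forms, C2-H3 forms and O3-H3 breaks, and the product is `C=C([S@](C)=O)C(C)(C)C`. There sulfur and the tert-butyl group stand on the same carbon. On the rival path, `CC(C)(C)[C:7]#[CH:2].C[S:1][OH:3]>>CC(C)(C)/[CH:7]=[CH:2]/[S@:1](C)=[O:3]`, C2-S1 forms, C7-H3 forms and O3-H3 breaks, and the product is `C[S@](=O)/C=C/C(C)(C)C`. There sulfur stands on the terminal carbon, and the tert-butyl group stands on the other end of the double bond. Each product keeps the methyl group on sulfur, and the oxygen, now without its hydrogen, is doubly bonded to sulfur. Two bonds form and one breaks on each path; the bond that breaks is common to the two, and the two that form are different.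

How far have the new bonds come at each transition state? How high is each barrier? Which path does the calculation favour?

Progress along a path can be read from bond orders: the bond orders are of Wiberg's kind, in the IAO basis, at B3LYP-D3(BJ)/def2-SVP. Along the route that puts sulfur on C7, C7-S1 has made 44% of its change in bond order at the transition state of the sulfur at more substituted carbon path, and C2-H3 has made 39% of its change in bond order. On the route that puts sulfur on C2, C2-S1 has made 45% of its change in bond order at the transition state of the sulfur at less substituted carbon path, and C7-H3 has made 37% of its change in bond order.

Next come the energies; unless something else is named, an energy here is an electronic energy at ωB97M-V/def2-TZVP on geometries from B3LYP-D3(BJ)/def2-SVP in the gas phase and a barrier is counted from the separated molecules. In the calculation, from the sulfur at less substituted carbon path to the sulfur at more substituted carbon path the barrier in electronic energy above the separated molecules at ωB97M-V/def2-TZVP//B3LYP-D3(BJ)/def2-SVP in the gas phase goes down by 2.3 kcal/mol, from 15.4 kcal/mol to 13.1 kcal/mol. As for the verdict, the sulfur at more substituted carbon path is favoured over the sulfur at less substituted carbon path, of the paths computed.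

What then separates the two transition states? Set side by side, the two paths are about the same in the mean share of their change in bond order that the three forming and breaking bonds have made, the share of its change in bond order that O3-H3 has made and the synchronicity, all at the transition state. On position along the path, the transition state is central in both paths. The hydrogen H3 passes from O3 to a carbon on each path. At the transition state of the sulfur at more substituted carbon path, O3-H3 and C2-H3 are about equally far along, and O3-H3 and C7-H3 are about equally far along at the transition state of the sulfur at less substituted carbon path.

Turning from the transition states to the two products, which differ in the carbon that holds sulfur, the reaction energy in electronic energy between the separate, relaxed molecules of the two sides at ωB97M-V/def2-TZVP//B3LYP-D3(BJ)/def2-SVP in the gas phase on the sulfur at less substituted carbon path, -30.8 kcal/mol, is lower than that on the sulfur at more substituted carbon path, -28.3 kcal/mol. A second pair of barrier values stands beside those above: the barrier in electronic energy above the separated molecules at B3LYP-D3(BJ)/def2-SVP in the gas phase on the sulfur at less substituted carbon path, 9.5 kcal/mol, is higher than that on the sulfur at more substituted carbon path, 6.8 kcal/mol.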